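Here is the step on the board: `C/[C:4](=[N:2]\N)[CH:8](N)[C:3]#N>>C/[C:4]([N:2](N)[C:3]#N)=[CH:8]\N`.

Let us read the left side slowly. C4 carries a methyl group and a double bond to N2, and N2 carries an amino group. Next to C4 stands C8, which holds a hydrogen, a second amino group and the cyano group, whose carbon is C3. Now the right side: the cyano group is bonded to N2, and C8 keeps its hydrogen and its amino group. So one bond forms and one breaks: N2-C3 forms and C8-C3 breaks. Meanwhile C8-C4 rises to a double bond and C4-N2 drops to a single bond.

The calculation finds that the reacting atoms N2, C3, C8 and C4 form a ring of four atoms at the saddle point. We have that saddle point and the minima on both sides as optimised at B3LYP-D3(BJ)/def2-SVP, and every other level here is a single point on those geometries.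

So we write our questions on the board. How high is the barrier for this step? How far does that number differ from level to level? And what separates the two ends of the path?

We fix our convention here: unless something else is named, an energy here is an electronic energy at B3LYP-D3(BJ)/def2-SVP in the gas phase, and a barrier is counted from the minimum at the reactant end of the path.

We take the shifts ahead of the barriers themselves, one level at a time. Going from B3LYP-D3(BJ)/def2-SVP to M06-2X/def2-TZVP//B3LYP-D3(BJ)/def2-SVP, in electronic energy in the gas phase, raises the barrier, counted from the minimum at the reactant end of the path, by 5.0 kcal/mol. Next, going from B3LYP-D3(BJ)/def2-SVP to ωB97M-V/def2-TZVP//B3LYP-D3(BJ)/def2-SVP, in electronic energy in the gas phase, raises the barrier, counted from the minimum at the reactant end of the path, by 4.9 kcal/mol.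

Now for the barriers, starting from the level of the geometry and keeping the same order after it. With the saddle point and the minima on both sides kept as optimised at B3LYP-D3(BJ)/def2-SVP, the barrier in electronic energy above the minimum at the reactant end of the path in the gas phase comes to 59.0 kcal/mol at B3LYP-D3(BJ)/def2-SVP, 64.0 kcal/mol at M06-2X/def2-TZVP and 63.9 kcal/mol at ωB97M-V/def2-TZVP.

One question remains on the board: what lies between the structure with the cyano group on C8 and the structure with it on N2? For these two ends the calculation finds a reaction energy of 7.6 kcal/mol in electronic energy between the minima at the two ends of the path at B3LYP-D3(BJ)/def2-SVP in the gas phase. Next to it we write a reaction energy of 10.1 kcal/mol in electronic energy between the minima at the two ends of the path at M06-2X/def2-TZVP//B3LYP-D3(BJ)/def2-SVP in the gas phase. The last entry on the board is a reaction energy of 11.6 kcal/mol in electronic energy between the minima at the two ends of the path at ωB97M-V/def2-TZVP//B3LYP-D3(BJ)/def2-SVP in the gas phase.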